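A: The forecaster thought of a single unimolecular fragmentation through a ring of four atoms as soon as it saw the structures.

B: Which atoms does that ring hold, going by the drawing?

A: The reactant is `[H]/N=[C:5](/C)[C:2](=O)[NH:1]O`. N1 carries the hydroxyl group and H1, C2 is the carbonyl carbon, and C5 is the imine carbon with its methyl group. The ring runs through N1, H1, C5 and C2.

B: And what has to change on the way to the products?

A: C5-H1 forms, N1-H1 breaks, C2-C5 breaks, and N1-C2 rises to a double bond. That leaves `[H]/N=C/C` and `O=C=NO`.

B: What did the forecaster make of the cost of all this?

A: It reasoned that a four-centre hydrogen transfer would be costly by nature. It argued that the hydrogen would have to bridge two atoms close together and force acute angles. It thought that C2-C5 would have to go as a full single bond with no prior weakening.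

B: Did it find anything in the reactant that might ease this?

A: It judged C5 a reasonable acceptor, and it expected the hydroxyl group on N1 to help release H1. Even so, the forecaster concluded that nothing here would offer a cheap route.

B: What did it picture at the transition state?

A: The forecaster pictured H1 roughly midway between N1 and C5, slightly closer to N1. It reasoned that bonds between nitrogen and hydrogen were shorter than those between carbon and hydrogen, and that H1 would still be in transit. It expected C2-C5 to be clearly stretched by then. The forecaster concluded that bond breaking and bond making would balance evenly at a central saddle point.

B: Now the calculation. How high does the path go?

A: The level is ωB97M-V/def2-TZVP//B3LYP-D3(BJ)/def2-SVP in the gas phase and the energies are given in electronic energy, unless something else is named; a barrier is counted from the minimum at the reactant end of the path. For the whole step the calculation gives a reaction energy of 27.2 kcal/mol in electronic energy between the minima at the two ends of the path at ωB97M-V/def2-TZVP//B3LYP-D3(BJ)/def2-SVP in the gas phase. The climb to the saddle point comes out as a barrier in electronic energy above the minimum at the reactant end of the path at ωB97M-V/def2-TZVP//B3LYP-D3(BJ)/def2-SVP in the gas phase that comes to 80.1 kcal/mol. The blind forecast of 62.0 kcal/mol for the barrier in electronic energy above the minimum at the reactant end of the path at ωB97M-V/def2-TZVP//B3LYP-D3(BJ)/def2-SVP in the gas phase was 18.1 kcal/mol too low.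

B: Is there one saddle point on the way, or a stop in between?

A: The saddle point carries a single imaginary frequency of 1341i cm-1, and the path runs in one stage.

B: Take the bond that H1 leaves.

A: The optimised structures have N1-H1 at 1.02 Å at the reactant end of the path and N1-H1 at 1.45 Å at the transition state. The forecast of 1.35 Å for N1-H1 was 0.10 Å too short, which counts as a hit.

B: And the bond that H1 makes?

A: In the calculation the path has C5-H1 at 1.11 Å at the product end of the path and C5-H1 at 1.33 Å at the transition state. The forecast of 1.40 Å for C5-H1 was 0.07 Å too long, which counts as a hit. The guess that H1 would sit slightly closer to N1 did not hold, though: at the transition state it is closer to C5.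

B: What of the carbon-carbon bond?

A: Its computed values are C2-C5 at 1.52 Å at the reactant end of the path and C2-C5 at 1.84 Å at the transition state.

B: Which bonds carry the motion of the imaginary mode?

A: C5-H1 makes up 60% of the stretching of the three forming and breaking bonds in the imaginary mode, N1-H1 makes up 38% of the stretching of the three forming and breaking bonds in the imaginary mode, and C2-C5 makes up 1% of the stretching of the three forming and breaking bonds in the imaginary mode.

B: How do the charges on the four ring atoms compare between the reactant and the saddle point?

A: The bond orders are of Wiberg's kind, in the IAO basis and the charges are IAO charges, at B3LYP-D3(BJ)/def2-SVP. The hydrogen has 0.29 e on H1 at the reactant end of the path and 0.24 e on H1 at the transition state. The nitrogen has -0.14 e on N1 at the reactant end of the path and -0.25 e on N1 at the transition state. The carbonyl carbon has 0.36 e on C2 at the reactant end of the path and 0.42 e on C2 at the transition state, and the imine carbon has 0.15 e on C5 at the reactant end of the path and 0.04 e on C5 at the transition state.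

B: And the bond orders at the saddle point?

A: The computed structure has C5-H1 with a bond order of 0.43, N1-H1 with a bond order of 0.29 and C2-C5 with a bond order of 0.49. The remaining bond of the ring comes with N1-C2 with a bond order of 1.41.

B: How far has each of the three bonds come?

A: C5-H1 stands at 46% of its change in bond order, N1-H1 stands at 67% of its change in bond order, and C2-C5 stands at 48% of its change in bond order.

B: And the saddle point as a whole?

A: On average the three forming and breaking bonds stand at 54% of their change in bond order, with a synchronicity of 0.88 at the transition state. On its position along the path, the blind forecast that the transition state would be central holds: the transition state is central.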